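`C[Si](C)(C)/[CH:3]=[CH:4]/[CH2:5][B:1](Cl)Cl>>C[Si](C)(C)[C@H:3]([CH:4]=[CH2:5])[B:1](Cl)Cl`

`Cl[B:1](Cl)[CH2:5]/[CH:4]=[CH:3]/c1ccco1>>Cl[B:1](Cl)[C@@H:3](c1ccco1)[CH:4]=[CH2:5]`

Each of the two reactions drawn here, read from left to right, is a 1,3-borotropic shift of an allylboron compound.

One group separates the two structures: the substituent on C3 is a trimethylsilyl group in the trimethylsilyl member and a 2-furyl group in the 2-furyl member. The trimethylsilyl group is bonded to C3 through silicon, which carries three methyl groups. The 2-furyl group is a five-membered ring of four carbons and one oxygen, bonded through the ring carbon beside that oxygen. The rest of the two reactants is identical. Boron atom B1 carries two chlorine atoms and is bonded to the methylene carbon C5; C5 is bonded to C4, and C4 is double-bonded to C3, which also bears one hydrogen. In both reactions B1-C3 forms, B1-C5 breaks, C4-C3 drops to a single bond and C5-C4 rises to a double bond. The changed group stands directly on C3, the atom at which the new bond to boron forms; C5, where the bond to boron breaks, lies at the other end of the allyl chain. Each product has B1 and the changed group on C3, which keeps its hydrogen and is bonded to C4; C4 and C5 make up a terminal vinyl group. C3 is a stereocentre in each product as drawn.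

Which barrier is the lower is said only for gaps over 1.0 kcal/mol; both members' barriers are counted from the reactant at its lowest located minimum; the level B3LYP-D3(BJ)/def2-SVP and the gas phase apply to every barrier here; the geometries come from B3LYP-D3(BJ)/def2-SVP for both kinds of energy, the harmonic frequencies from the same level; to get the zero-point-corrected energy, the harmonic vibrations' zero-point energy is added to the electronic energy.

For the trimethylsilyl member the barrier in electronic energy is 21.2 kcal/mol, for the 2-furyl member it is 27.8 kcal/mol; the trimethylsilyl member's is the lower by 6.6 kcal/mol.

The trimethylsilyl member comes to a barrier of 21.0 kcal/mol in the zero-point-corrected energy, the 2-furyl member to one of 27.3 kcal/mol: the two lie 6.3 kcal/mol apart, and the trimethylsilyl member has the lower barrier.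

The barriers move by -0.2 kcal/mol for the trimethylsilyl member and by -0.5 kcal/mol for the 2-furyl member between electronic energy and the zero-point-corrected energy; the gap, the 2-furyl member's barrier less the trimethylsilyl member's, goes from +6.6 kcal/mol to +6.3 kcal/mol: a move of 0.3 kcal/mol.

For the 130 pairs counted in this class, which 95 reactions make up, by size, the median move is 0.5 kcal/mol for a barrier and 0.3 kcal/mol for a gap, and eight gaps of ten move by 0.6 kcal/mol or less; 88 of the pairs have a gap that is called in electronic energy: in the zero-point-corrected energy the order is kept in 72 of these, turned round in none and too close to call in 16; this pair is among those counted.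

If a further pair of this class is in question, the gap in electronic energy stands for the gap in the zero-point-corrected energy, give or take 0.6 kcal/mol in eight cases of ten; a single barrier moves further, though by less than twice as much: 0.5 kcal/mol in the median against 0.3 kcal/mol; how true the harmonic treatment is lies outside these numbers.

Here the gap moves by 0.3 kcal/mol, which is within the allowance of 0.6 kcal/mol; the order of the two holds, with the trimethylsilyl member the lower in electronic energy as in the zero-point-corrected energy.

How often such an estimate holds was counted on some computed cases of the class; for further cases it may hold less often.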